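The step is drawn as `C[C:8]1=[C:5]([NH2:9])[CH2:4]OC1>>C[C:8]1([C-:5]=[NH2+:9])CO[CH2:4]1`. Its reactant has a ring double bond between C5, which bears the amino group of N9, and C8, which bears a methyl group; next to C5 stands the methylene carbon C4, bonded to the ring oxygen. What changes in this step is this: a carbon-carbon bond forms, a carbon-carbon bond breaks, a carbon-nitrogen single bond becomes a double bond and a carbon-carbon double bond becomes a single bond; the class of this step holds steps that start from one molecule, taken from a public data set and computed anew, that share one pattern of such changes with it. In the steps of one class the same bonds change and the same ones share an atom; the members have at most 10 non-hydrogen atoms. The reactant is a single neutral molecule with a five-membered ring, made up of C4, C5, C8, the oxygen and a second methylene carbon that links the oxygen to C8. Neither C5 nor C8 carries a hydrogen, whereas C4 carries two. C4-C5 breaks and C4-C8 forms, so the methylene carbon ends up bonded to C8 in place of C5. C5-C8 drops to a single bond and C5-N9 rises to a double bond. At the saddle point C4, C5 and C8 form a three-membered ring, and N9 lies outside it. The product has a new four-membered ring, closed by C4-C8 and made up of C4, C8, the oxygen and the second methylene carbon. C8 now has four carbon neighbours. C5 stands outside the ring, bonded only to C8 and N9, with a formal negative charge, and N9 bears two hydrogens and a formal positive charge. Measured from the minimum at the reactant end of the path, the two barriers share one level, B3LYP-D3(BJ)/def2-SVP in the gas phase, which also gave geometries and harmonic frequencies; in this class one molecule passes through the saddle point. The zero-point energy is the vibrational energy left at absolute zero; the saddle point's share less the starting point's is added to the electronic barrier. The electronic barrier of this step, 83.2 kcal/mol, becomes 81.0 kcal/mol with zero-point energy: the correction amounts to -2.2 kcal/mol. Four in five of 110 counted steps of the class show a correction from -2.6 kcal/mol to -1.6 kcal/mol, median -2.0 kcal/mol; this step's correction lies inside that range. With 2.0 kcal/mol taken off, the electronic barrier met the barrier with zero-point energy within 0.6 kcal/mol in at least four of five counted steps; the same serves for a further step of the class. Here: 83.2 kcal/mol less 2.0 kcal/mol leaves 81.2 kcal/mol, against 81.0 kcal/mol computed: 0.2 kcal/mol apart, inside the margin.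

How often such an estimate holds was counted on some computed cases of the class; for further cases it may hold less often.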